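`C/[CH:1]=[C:2](/N)[N:3]=[C:4](N)N`

Which atoms make up the ring where the bonds change in this step, and what does the open chain become?

The ring in which the bonds change is the ring of four reacting atoms at the saddle point, C1, C2, C4 and N3, in this reaction: `C/[CH:1]=[C:2](/N)[N:3]=[C:4](N)N>>C[CH:1]1[N:3]2[C:4](N)(N)[C:2]21N`. A carbon-carbon bond forms, a carbon-nitrogen bond forms, a carbon-carbon double bond becomes a single bond and a carbon-nitrogen double bond becomes a single bond: this step and the other members of its class, steps that start from one molecule, taken from a public data set and computed anew, share this pattern of bonds. For the class it counts which bonds change and which of them share an atom, nothing else in the molecule; no member has more than 9 non-hydrogen atoms.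

The left side is an open chain, and every atom in it is drawn neutral. C1 carries a methyl group and one hydrogen, and it is doubly bonded to C2. C2 carries an amino group and is singly bonded to N3. N3 bears no hydrogen and is doubly bonded to C4, which carries two amino groups.

In this step C4-C2 forms and C1-N3 forms: these are the two new bonds. C2-C1 drops to a single bond, and C4-N3 drops to a single bond.

The product holds two three-membered rings, one of C1, C2 and N3 and one of C2, C4 and N3, and the two rings share the atoms C2 and N3. In it N3 is bonded to three ring carbons, and C1, C2 and C4 each have four single bonds.

In this class one molecule passes through the saddle point; its barriers here are measured from the minimum at the reactant end of the path, at B3LYP-D3(BJ)/def2-SVP, gas phase, on that level's own geometries and harmonic frequencies. Zero-point energy is what a molecule's vibrations keep at absolute zero; a barrier takes in its change from starting point to saddle point. With zero-point energy the barrier of this step reads 85.7 kcal/mol, in electronic energy 88.0 kcal/mol: they differ by the correction, -2.3 kcal/mol. Among 77 steps of this class the correction runs from -2.8 kcal/mol to -0.5 kcal/mol in four cases of five, with -1.9 kcal/mol as its median; the step told here lies inside that range. A margin of 1.4 kcal/mol around the electronic barrier less 1.9 kcal/mol took in at least four in five of these steps: keep it for a further step. Here: 88.0 kcal/mol less 1.9 kcal/mol leaves 86.1 kcal/mol, against 85.7 kcal/mol computed: 0.4 kcal/mol apart, inside the margin.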